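How does this bicyclic compound lose its carbon dioxide, and how high is the climb?

Start with what the drawing shows. The reaction as drawn is `O=C[C@]1(Cl)C[C@H:6]2[C:3](=O)[O:9][C@@H:7]1[CH:4]=[CH:8]2>>O=[C:3]=[O:9].O=C[C@]1(Cl)C[CH:6]=[CH:8][CH:4]=[CH:7]1`. C3 is the carbonyl carbon of the ester group, bonded to C6 and to the ring oxygen O9, and O9 is bonded in turn to C7. C6 and C7 are the two bridgehead carbons, each carrying one hydrogen. C7 stands next to the quaternary carbon that bears the chlorine and the formyl group, and C6 is bonded to the methylene carbon next to that quaternary carbon. C4 and C8 are the two carbons of the ring alkene, C4 on C7 and C8 on C6. The bonds that break are C6-C3 and C7-O9. As drawn, C6-C8 and C4-C7 rise to double bonds, C8-C4 drops to a single bond, and O9-C3 rises to a double bond.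

As drawn, from left to right, this step is a retro-Diels-Alder loss of carbon dioxide from the bicyclic adduct of a 2-pyrone and an alkene.

Before any numbers, consider how a forecaster went from these structures to a picture of the step. The forecaster reasoned that a polar bond from carbon to the ester oxygen should be weaker than the bond from carbon to the carbonyl carbon. It expected C7-O9 to lengthen first and C6-C3 to lag. The forecaster reasoned that any such gap would be a matter of degree within one continuous stage, with one transition state and no intermediate. The forecaster argued that both bonds would have to stretch considerably, and it judged the transition state central. The forecaster reasoned that the chlorine and the formyl group would not lower the barrier appreciably since the reacting termini would not be directly conjugated to them.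

Now to the calculation. Here, energies are given in electronic energy at B3LYP-D3(BJ)/def2-SVP in the gas phase and a barrier is counted from the minimum at the reactant end of the path, unless something else is named. Throughout, the bond orders are of Wiberg's kind, in the IAO basis.

Follow the path from the reactant end, and watch C6-C3 and C7-O9. At 23% of the stretch of the path in which the bonds change, the electronic energy at B3LYP-D3(BJ)/def2-SVP in the gas phase is 22.5 kcal/mol above the minimum at the reactant end of the path, with C6-C3 at 1.57 Å (bond order 0.87), C7-O9 at 1.86 Å (0.67).

Where does the transition state lie? The transition state lies at 51% of the stretch of the path in which the bonds change. The blind forecast that the transition state would be central holds: early or late is judged here by the bond orders: on average the two breaking bonds have come 53% of their way at the transition state (early under 40%, late over 60%), which makes it central; the place on the way, in per cent of the stretch, is a second measure.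

How high is the barrier there? The calculation gives a 40.6 kcal/mol barrier above the minimum at the reactant end of the path, in electronic energy at ωB97M-V/def2-TZVP//B3LYP-D3(BJ)/def2-SVP in the gas phase. Beside it stands a 33.2 kcal/mol barrier above the minimum at the reactant end of the path, in electronic energy at B3LYP-D3(BJ)/def2-SVP in the gas phase. The blind forecast of 32.0 kcal/mol for the barrier in electronic energy above the minimum at the reactant end of the path at B3LYP-D3(BJ)/def2-SVP in the gas phase was 1.2 kcal/mol too low, which counts as a hit.

Do the two bonds change together or one after the other? C7-O9 reaches half of its change at 40% of the stretch of the path in which the bonds change, and C6-C3 reaches half of its change at 57% of that stretch. Concerning the sequence, the blind forecast that C7-O9 would change before C6-C3 along the path holds: along the path C6-C3 lags behind C7-O9. The forecast that the path would run in one stage holds: the path runs in one stage.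

Now return to C6-C3 and C7-O9. At 99% of the stretch of the path in which the bonds change, the electronic energy at B3LYP-D3(BJ)/def2-SVP in the gas phase is 9.7 kcal/mol above the minimum at the reactant end of the path, with C6-C3 at 2.39 Å (bond order 0.07), C7-O9 at 2.42 Å (0.02).

At 99% of that stretch the path is not yet at its end: the energy there lies 23.5 kcal/mol above the minimum at the product end of the path. The calculation finds a reaction energy of -13.8 kcal/mol between the minima at the two ends of the path, in electronic energy at B3LYP-D3(BJ)/def2-SVP in the gas phase.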